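The forecaster reasoned from `C[C:4]#[N+:6][CH2-:9].C[C:1](C(F)(F)F)=[CH2:3]>>C[C:4]1=[N:6][CH2:9][CH2:3][C@:1]1(C)C(F)(F)F` that C9 should be the nucleophilic end of the dipole and that C4 should be its electrophilic end, a premise that is probably mistaken, since the nucleophilic end of such a dipole is usually the nitrile carbon, here C4. As drawn, from left to right, this step is a 1,3-dipolar cycloaddition of a nitrile ylide to an alkene. Partner A is `[CH2-:9][N+:6]#[C:4]C`, which bears C4, N6 and C9, and partner B is `[CH2:3]=[C:1](C)C(F)(F)F`, which bears C1 and C3. The bonds C4-C1 and C9-C3 form in this step. C1 bears a methyl group and a trifluoromethyl group, while C3 is a terminal methylene carbon. The alkene bond C1-C3 drops to a single bond. The product is a five-membered ring that holds a carbon-nitrogen double bond.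

The forecaster argued that the trifluoromethyl group should lower the empty orbital of partner B and that partner A should attack as the electron-rich partner. The forecaster expected C9-C3 to be the shorter forming bond at the transition state. The forecaster reasoned that C4-C1 would stay long there because it joined two substituted carbons. A bent dipole of high energy with a small gap to the alkene should face a low barrier. The forecaster judged that counting from the preformed complex would add to that barrier, and it reasoned that the trifluoromethyl group and the nucleophilic dipole would still keep it low. The forecaster concluded that a high-energy dipole and a strongly exothermic step should give an early transition state resembling the reactants, with the alkene only slightly pyramidalized.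

The next question is the geometry of the saddle point. The calculation locates it with a single imaginary frequency of 264i cm-1. The optimised structure has C4-C1 measuring 2.47 Å at the transition state. The forecast of 2.60 Å for C4-C1 was 0.13 Å too long, which counts as a hit. The other forming bond stands with C9-C3 measuring 2.51 Å. The forecast of 2.15 Å for C9-C3 was 0.36 Å too short. The closed ring then has C4-C1 measuring 1.54 Å at the product end of the path and C9-C3 measuring 1.54 Å.

Lengths alone leave open how far each bond has come. For that question, the bond orders are of Wiberg's kind, in the IAO basis and the charges are IAO charges, at B3LYP-D3(BJ)/def2-SVP. The saddle point carries a C4-C1 bond order of 0.19 at the transition state and a C9-C3 bond order of 0.23. Within the partners, the structure has a C1-C3 bond order of 1.66 and a C9-N6 bond order of 1.45. C4-C1 has made 20% of its change in bond order, and C9-C3 has made 23% of its change in bond order. On average the two forming bonds stand at 22% of their change in bond order. At the transition state, C9-C3 and C4-C1 are about equally far along. The blind forecast that the transition state would be early holds: the transition state is early.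

Energies come next. Here the level is ωB97M-V/def2-TZVP//B3LYP-D3(BJ)/def2-SVP in the gas phase, energies are told in electronic energy and a barrier is measured from the complex of the two partners, save where something else is named. Reaching the saddle-point geometry takes 9.0 kcal/mol of electronic energy to distort partner A into its transition-state shape at B3LYP-D3(BJ)/def2-SVP in the gas phase. It also takes 5.6 kcal/mol of electronic energy to distort partner B into its transition-state shape at B3LYP-D3(BJ)/def2-SVP in the gas phase. Against this cost stands an electronic interaction energy of -15.3 kcal/mol between the two distorted partners at the transition state at B3LYP-D3(BJ)/def2-SVP in the gas phase. The path has a single stage. Its two ends are separated by a reaction energy of -75.4 kcal/mol between the minima at the two ends of the path, in electronic energy at ωB97M-V/def2-TZVP//B3LYP-D3(BJ)/def2-SVP in the gas phase. For the height of the saddle point, with the saddle point and the minima on both sides kept as optimised at B3LYP-D3(BJ)/def2-SVP, the barrier in electronic energy above the complex of the two partners in the gas phase comes to 4.9 kcal/mol at B3LYP-D3(BJ)/def2-SVP, 7.9 kcal/mol at B3LYP/6-31G(d), 4.4 kcal/mol at PBE0-D3(BJ)/def2-TZVP, 6.2 kcal/mol at ωB97X-D/def2-SVP and 6.3 kcal/mol at ωB97M-V/def2-TZVP. The blind forecast of 9.0 kcal/mol for the barrier in electronic energy above the complex of the two partners at ωB97M-V/def2-TZVP//B3LYP-D3(BJ)/def2-SVP in the gas phase was 2.7 kcal/mol too high.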